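The bonds to be made and broken are read from `CS[C:3]1=[CH:2][C@H:5]2[CH:11]=[CH:7][C@:10]1(C)[C:6](=O)[O:4]2>>CS[c:3]1[c:10](C)[cH:7][cH:11][cH:5][cH:2]1.O=[C:6]=[O:4]`: C10-C6 and C5-O4 break, and no pair of atoms unbonded in the reactant becomes bonded. The step drawn here, read from left to right, is a retro-Diels-Alder loss of carbon dioxide from the bicyclic adduct of a 2-pyrone and an alkyne. The reactant `CS[C:3]1=[CH:2][C@H:5]2[CH:11]=[CH:7][C@:10]1(C)[C:6](=O)[O:4]2` is a bicycle whose bridgeheads are C5 and C10. Three bridges of two atoms each join them: C2 and C3, linked by a double bond; C11 and C7, also linked by a double bond; and O4 and C6, where C6 is a carbonyl carbon. C5 bears a hydrogen and C10 a methyl group, and C3, next to C10, bears a methylthio group. Loss of the two bonds releases C6 and O4 as `O=[C:6]=[O:4]`, in which O4-C6 rises to a double bond. The other product, `CS[c:3]1[cH:2][cH:5][cH:11][cH:7][c:10]1C`, has a benzene ring as what is new: the six carbons C3, C2, C5, C11, C7 and C10 make it up, and C10-C7, C10-C3, C11-C5 and C5-C2 gain double-bond character. The geometries come from B3LYP-D3(BJ)/def2-SVP; the barriers, electronic energies in the gas phase, count from the reactant at its lowest located minimum. This step's barrier reads 13.6 kcal/mol at B3LYP/def2-SVP and 13.1 kcal/mol at B3LYP-D3(BJ)/def2-SVP, a move by -0.5 kcal/mol. Its class, 357 steps computed alike, has a median of -0.4 kcal/mol for that change, with eight of ten from -0.7 kcal/mol to -0.1 kcal/mol: this step lies inside that span. The rule to carry over to a next step of this class computed alike: barrier at B3LYP/def2-SVP plus the class's median gives the barrier at B3LYP-D3(BJ)/def2-SVP, within 0.3 kcal/mol for eight of ten or more of the steps counted. If nothing is added, this step's barrier at B3LYP/def2-SVP is 0.5 kcal/mol off the one at B3LYP-D3(BJ)/def2-SVP; the sum with the median, 13.2 kcal/mol, is 0.1 kcal/mol off, within the allowance. This step is one of the 357 steps counted.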